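What has to happen to the bonds in `C=C[C:6]#[N+:4][O-:1].CC[C:3](C)=[S:9]>>C=C[C:6]1=[N:4][O:1][C@:3](C)(CC)[S:9]1`?

Two bonds have to be made, C6-S9 and O1-C3, and no bond has to be broken outright. As drawn, from left to right, this step is a 1,3-dipolar cycloaddition of a nitrile oxide to a thiocarbonyl group.

On the left stands the nitrile oxide `C=C[C:6]#[N+:4][O-:1]`. Its C6 is triple-bonded to N4, which is singly bonded to O1; N4 carries a formal positive charge and O1 a formal negative charge. C6 also bears a vinyl group. The partner is `CC[C:3](C)=[S:9]`, in which C3 is double-bonded to S9 and bears a methyl group and an ethyl group. Of the four atoms in the new bonds, C6 and O1 belong to the nitrile oxide, while C3 and S9 belong to the thiocarbonyl compound.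

On the right stands one molecule, `C=C[C:6]1=[N:4][O:1][C@:3](C)(CC)[S:9]1`, with no formal charges. It has a five-membered ring that runs C6, N4, O1, C3, S9 and back to C6. S9-C3 drops to a single bond, and C6-N4, triple on the left, is a double bond on the right. C3 now bears four different groups, namely O1, S9, the methyl group and the ethyl group, and the product is drawn as one stereoisomer at that carbon.

Each reaction energy is taken between the separate, relaxed molecules of the two sides; electronic energies in the gas phase are used throughout; one set of geometries, optimised at B3LYP-D3(BJ)/def2-SVP, serves both levels. This step's reaction energy reads -42.8 kcal/mol at B3LYP-D3(BJ)/def2-SVP and -49.6 kcal/mol at ωB97M-V/def2-TZVP: a shift of -6.8 kcal/mol. For this class (71 counted steps), the shift has its median at -7.5 kcal/mol; -9.4 kcal/mol to -6.5 kcal/mol holds eight of ten; this step is among those counted and lies inside that span. On a further step of the class, its reaction energy at B3LYP-D3(BJ)/def2-SVP less 7.5 kcal/mol stands for the one at ωB97M-V/def2-TZVP, with a margin of 1.9 kcal/mol (how far that span reaches from its median); the margin is on the shift between the two levels alone, not on how accurate either level is. Worked on this step, -42.8 kcal/mol less 7.5 kcal/mol makes -50.3 kcal/mol, against -49.6 kcal/mol at ωB97M-V/def2-TZVP; the difference, 0.7 kcal/mol, is inside the margin.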